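The bonds change in a ring of five reacting atoms at the saddle point, and the drawn reaction labels every one of them: `C/[N:6]=[N+:5](\C)[N-:9]C.C[C:4]#[C:7]C>>C[N:6]1[N:5](C)[N:9](C)[C:7](C)=[C:4]1C`. Three of the five are nitrogens, N6, N5 and N9, strung in a row in `C/[N:6]=[N+:5](\C)[N-:9]C`; the other two are C4 and C7, the carbons of the triple bond in `C[C:4]#[C:7]C`. Each of the three nitrogens bears one methyl group, and so does each of the two alkyne carbons, so no hydrogen sits on any reacting atom. The chain is drawn with a double bond between N6 and N5 and a single bond between N5 and N9, with a formal plus on N5 and a formal minus on N9. The two ends of the chain are N6 and N9, and the two ends of the triple bond are C4 and C7. Join end to end and the product is reached: N6-C4 is a new bond and N9-C7 is a new bond, in the same step. N6 starts with its methyl group and the double bond to N5, and ends with three single bonds, to its methyl group, N5 and C4. N9 starts with two single bonds, to N5 and its methyl group, and picks up C7 as a third. N6-N5 drops to a single bond. The C4-C7 triple bond is a double bond in `CC1=C(C)N(C)N(C)N1C`, which is drawn with no charge on any atom. Its ring has five atoms as drawn: three nitrogens in a row, then two carbons joined by the double bond. Two bonds form and none breaks, and every atom of the two reactants stands in the one product. What barrier stands in front of these two new bonds?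

Energies are electronic, at B3LYP-D3(BJ)/def2-SVP; the barrier is counted from the complex of the two partners; each number in a solvent rests on single points at the gas-phase geometries and is set against the gas phase; 0.5 kcal/mol or less counts as about the same. The calculation finds for this step a barrier of 19.3 kcal/mol in the gas phase. For acetonitrile, the conductor-like model raises the barrier by 1.3 kcal/mol; SMD raises it by 1.1 kcal/mol. In the product N5 carries three single bonds, to N6, N9 and its methyl group. For toluene, the conductor-like model raises the barrier by 0.6 kcal/mol; SMD raises it by 0.4 kcal/mol: the second counts as about the same as in the gas phase. C4 and C7 each keep their methyl group through the step. Acetonitrile leaves the barrier 0.7 kcal/mol above where toluene leaves it, both in the conductor-like model. The charges are IAO charges. The labelled atoms are the three chain nitrogens N6, N5 and N9 and the two alkyne carbons C4 and C7; at them N6-C4 and N9-C7 form, N6-N5 drops to a single bond, and C4-C7 goes from a triple to a double bond. Signs aside, the labelled atoms bear 0.26 e less charge at the transition state than at the reactant end of the path. Take 100 steps computed alike whose labelled atoms bear over 0.10 e less charge, signs aside, at the transition state: acetonitrile in the conductor-like model lowers the barrier in 31 of them, leaves it about the same in 36 and raises it in 33; this step is among the 33 with the higher barrier; in SMD acetonitrile raises this step's barrier.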